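The forecaster could see the drawn structures and the bonds that change. It could see no energy and no length from the calculation. The reaction in front of it is `S(c1ccccc1)(=O)(Nc1nc[cH:1][cH:2][c:4]1OCc1ccccc1)=O.F[C:3](F)F>>F[C:3]([C@H:2]1[C:4](OCc2ccccc2)C(NS(c2ccccc2)(=O)=O)=NC=[CH:1]1)(F)F`.

As drawn, the step is an addition of a small carbon radical to a carbon of a six-membered aromatic ring.

The new bond is C2-C3, joining the carbon of the trifluoromethyl radical to ring carbon C2. C2 sits between C1 and C4, and C4 carries the benzyloxy group. C1-C2 and C2-C4 are ring bonds of the substrate, and both drop to a single bond in the product.

The forecaster judged the trifluoromethyl radical strongly electrophilic and reactive. It reasoned that the ring nitrogen would slow such a radical somewhat. It also reasoned that the benzyloxy oxygen and the sulfonamide nitrogen would donate electron density, and that the oxygen on C4 would stabilize the radical developing at that carbon. The ring should then react about as readily as benzene, or more so. The forecaster expected an easy addition, with a barrier above the separate molecules that would not vanish. It expected the step to release energy despite the lost ring character, and it reasoned that the transition state would come early. The forecaster concluded that C2-C3 would stand well beyond a normal single bond at the saddle point.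

Both energies and geometries were computed with OrbMol v2, which is a neural network potential. Gas-phase electronic energy is meant, measured from the isolated molecules.

Take the ring around C2. The substrate has C2-C4 of length 1.38 Å at the reactant end and C1-C2 at 1.39 Å at the path's reactant end. Next come C2-C4 at 1.41 Å at the saddle and C1-C2 at 1.42 Å in the transition structure. Then come C2-C4 at 1.50 Å at the path's product end and C1-C2 at 1.50 Å at the product end.

Now the new bond. The computed saddle point shows a C2-C3 distance of 2.17 Å in the transition state. The guess of 2.30 Å for C2-C3 ended up 0.13 Å too long. The same bond appears as C2-C3 at 1.54 Å at the path's product end.

That leaves the energy. The step comes with a reaction energy that comes to -23.2 kcal/mol between the isolated, relaxed molecules of the two sides. The addition faces a barrier that comes to 2.8 kcal/mol. The blind guess of 3.0 kcal/mol for the barrier proved 0.2 kcal/mol too high. One initial conformer stands behind the barrier. The potential was trained to match ωB97M-V in def2-TZVPD. The energy of the separated reactants was raised by four tenths of a kcal/mol, a correction fitted to DFT on like steps.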